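`C/[N+:1]([CH2-:3])=[CH:4]/C#N.C/[CH:6]=[CH:9]/C#N>>C[N:1]1[CH2:3][C@@H:6](C)[C@H:9](C#N)[C@H:4]1C#N`

`C/[N+:1]([CH2-:3])=[CH:4]/C#N.C/[CH:6]=[CH:9]/[N+](=O)[O-]>>C[N:1]1[CH2:3][C@@H:6](C)[C@H:9]([N+](=O)[O-])[C@H:4]1C#N`

Taken from left to right as drawn, the one reaction is a 1,3-dipolar cycloaddition of an azomethine ylide to an alkene and so is the other.

The cyano member and the nitro member differ in one group: the cyano group of the one stands where the nitro group of the other stands, on C9. On the left-hand side of each stands the ylide. Its N1 bears a methyl group and the methylene end C3, and its carbon-nitrogen double bond ends at C4, which carries a cyano group. N1 has a formal positive charge and C3 a formal negative one. Beside the ylide stands the alkene, whose double bond joins C6, bearing a methyl group, to C9, bearing the group that varies. The right-hand side of each is one molecule with a five-membered ring that holds one nitrogen atom. C4-C9 forms and C3-C6 forms, and the ring runs through N1, C3, C6, C9 and C4. C9-C6 drops to a single bond. The carbon-nitrogen double bond is gone as well, and so are the formal charges. On the right-hand side, C4, C6 and C9 are stereocentres. The varied group sits directly on C9, an atom whose bonds change: on the left at one end of the alkene double bond, on the right on a ring carbon bonded to C4 and C6.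

What is compared throughout is the electronic reaction energy at B3LYP-D3(BJ)/def2-SVP; both reaction energies are defined alike: the difference between the separate, relaxed molecules of the two sides, with the left-hand side subtracted; lower means further towards the negative; at 1.0 kcal/mol or less apart, two reaction energies are too close to call; the structures of reactants and products were optimised once, in the gas phase, and both media use them.

The reaction energies in the gas phase are -50.9 kcal/mol (the cyano member) and -55.9 kcal/mol (the nitro member); the difference comes to 5.0 kcal/mol, and the lower value belongs to the nitro member.

For the reaction energy in a conductor-like polarizable continuum model of acetonitrile the calculation returns -45.2 kcal/mol for the cyano member and -48.8 kcal/mol for the nitro member: a difference of 3.6 kcal/mol, and the nitro member lies lower.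

The nitro member's reaction energy less the cyano member's equals the energy of an exchange on paper, in which the nitro member's reaction runs forwards and the cyano member's backwards.

The step from the gas phase to the conductor-like model of acetonitrile changes the reaction energy of the cyano member by +5.7 kcal/mol and that of the nitro member by +7.1 kcal/mol; the difference reads -5.0 kcal/mol in the gas phase and -3.6 kcal/mol in the conductor-like model of acetonitrile and so changes by 1.4 kcal/mol.

For this class the count runs over 381 pairs, which draw on 354 reactions: 0.5 kcal/mol is the median size of a difference's change, 4.3 kcal/mol that of a reaction energy's shift; in eight pairs out of ten the change is 1.0 kcal/mol or less; for the 298 pairs that can be ranked in the gas phase, the ranking in the conductor-like model of acetonitrile is the same in 280, reversed in none and too close to call in 18; that count includes this pair.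

On a further pair from this class, the difference in the gas phase is kept as the estimate in the conductor-like model of acetonitrile, with 1.0 kcal/mol either way covering eight cases out of ten; the ranking is kept in 280 of 298 ranked pairs; for a single reaction energy the median shift is 4.3 kcal/mol, two times the difference's 0.5 kcal/mol or more; what is measured is the change of medium, not the error of the continuum model.

For this pair the rule is off by 1.4 kcal/mol, a miss outside the 1.0 kcal/mol that covers eight pairs in ten; and the nitro member keeps the lower reaction energy from the gas phase to the conductor-like model of acetonitrile.

How often such an estimate holds was counted on some computed cases of the class; for further cases it may hold less often.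

On the same geometries the more reliable ωB97M-V/def2-TZVP gives gas-phase reaction energies of -59.0 kcal/mol for the cyano member and -62.6 kcal/mol for the nitro member.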